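`Brc1cccc2c1N(C([C@@]2([C:3](c1onc(n1)-c1ccccc1)=[CH2:5])OCC=C)=O)CC.[C:2](F)(F)F`

The bonds to look at are C5-C2 and C3-C5 in `Brc1cccc2c1N(C([C@@]2([C:3](c1onc(n1)-c1ccccc1)=[CH2:5])OCC=C)=O)CC.[C:2](F)(F)F>>c1(-c2noc([C:3]([CH2:5][C:2](F)(F)F)[C@@]3(c4cccc(Br)c4N(C3=O)CC)OCC=C)n2)ccccc1`. C5-C2 forms, C3-C5 falls to a single bond, and nothing breaks as drawn.

What happens here is an attack of a carbon radical on the methylene carbon of a vinyl arene.

C5 is the methylene carbon of the substrate, with two hydrogens on it, and C2 is the carbon of the trifluoromethyl radical, with its three fluorines. C3 carries a five-membered oxadiazole ring with a phenyl group on it, and it also carries the ring carbon that bears the allyloxy group. That ring carbon belongs to a five-membered lactam fused to a benzene ring with a bromine on it. The allyloxy group has a carbon-carbon double bond of its own, and the drawn product leaves it untouched. In the product, C3 is the carbon with the unpaired electron.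

How close are C2 and C5 in the transition state, and how much has the double bond stretched there? The calculation finds C5-C2 of length 2.51 Å in the transition state, with a C3-C5 length of 1.34 Å at the saddle point.

What do the two sides of the step look like? The double bond as drawn has a C3-C5 length of 1.33 Å at the path's start. The other side has a C3-C5 length of 1.50 Å at the end of the path and a C5-C2 distance of 1.52 Å in the path's last minimum.

How high is the climb, and where does the step finish? For the energies, the zero is the partners' complex, with gas-phase electronic energy. The source of both energies and geometries is OrbMol v2 (a neural network potential). The climb comes out as a barrier of 2.3 kcal/mol. The step as a whole comes out with a reaction energy of -43.7 kcal/mol, between the path's two minima. The barrier counts from a single conformer and arrangement of the partners, and a lower one is not ruled out. The potential was fitted to ωB97M-V in def2-TZVPD.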